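`FC(F)(F)[C:7]([S:9][CH2:3][CH:1]=[CH2:5])=[CH2:6]`

Six atoms carry every change in this step, and at the saddle point they form a six-membered ring in a chair shape: C6, C7, S9, C3, C1 and C5. The starting material is `FC(F)(F)[C:7]([S:9][CH2:3][CH:1]=[CH2:5])=[CH2:6]`, an allyl group hung on sulfur, with the sulfur sitting on a vinyl carbon that also bears the trifluoromethyl group. The product is `FC(F)(F)[C:7](=[S:9])[CH2:6][CH2:5][CH:1]=[CH2:3]`. Reading the two drawings side by side gives the bond changes. C6-C5 forms, joining the two methylene ends. S9-C3 breaks, freeing the allyl carbon from sulfur. C7-S9 rises to a double bond and C3-C1 rises to a double bond. C6-C7 drops to a single bond and C1-C5 drops to a single bond. One bond forms and one bond breaks, and a sulfide with two alkenes turns into a thioketone with one alkene.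

For somebody planning to use such a shift, the practical questions are plain. How high is the barrier? How much does the number depend on the level chosen for the energy? Does the reaction energy keep its sign from one level to the next?

A word on conventions before any energy: what follows is electronic energy at B3LYP-D3(BJ)/def2-SVP in the gas phase wherever nothing else is named, with each barrier counted from the reactant at its lowest located minimum. The saddle point and the minima were optimised at that level, and the other levels are single points on those structures.

For the climb itself, with the saddle point and the minima on both sides kept as optimised at B3LYP-D3(BJ)/def2-SVP, the barrier in electronic energy above the reactant at its lowest located minimum in the gas phase comes to 17.0 kcal/mol at B3LYP-D3(BJ)/def2-SVP, 19.1 kcal/mol at B3LYP/def2-SVP, 18.5 kcal/mol at B3LYP-D3(BJ)/def2-TZVP, 17.7 kcal/mol at PBE0-D3(BJ)/def2-SVP, 23.3 kcal/mol at ωB97M-V/def2-TZVP and 23.5 kcal/mol at ωB97X-D/def2-TZVP.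

Now the reaction energies. The geometry's own level returns a -2.0 kcal/mol reaction energy in electronic energy between the separate, relaxed molecules of the two sides at B3LYP-D3(BJ)/def2-SVP in the gas phase. Next stands a -2.1 kcal/mol reaction energy in electronic energy between the separate, relaxed molecules of the two sides at B3LYP/def2-SVP//B3LYP-D3(BJ)/def2-SVP in the gas phase. Then comes a 0.7 kcal/mol reaction energy in electronic energy between the separate, relaxed molecules of the two sides at B3LYP-D3(BJ)/def2-TZVP//B3LYP-D3(BJ)/def2-SVP in the gas phase. Another single point yields a -2.6 kcal/mol reaction energy in electronic energy between the separate, relaxed molecules of the two sides at PBE0-D3(BJ)/def2-SVP//B3LYP-D3(BJ)/def2-SVP in the gas phase. The remaining two levels supply a 0.1 kcal/mol reaction energy in electronic energy between the separate, relaxed molecules of the two sides at ωB97M-V/def2-TZVP//B3LYP-D3(BJ)/def2-SVP in the gas phase and a -0.5 kcal/mol reaction energy in electronic energy between the separate, relaxed molecules of the two sides at ωB97X-D/def2-TZVP//B3LYP-D3(BJ)/def2-SVP in the gas phase.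

That leaves the shifts in the barrier against the geometry's own level, in the same order. Going from B3LYP-D3(BJ)/def2-SVP to B3LYP/def2-SVP//B3LYP-D3(BJ)/def2-SVP, in electronic energy in the gas phase, raises the barrier, counted from the reactant at its lowest located minimum, by 2.1 kcal/mol. Going from B3LYP-D3(BJ)/def2-SVP to B3LYP-D3(BJ)/def2-TZVP//B3LYP-D3(BJ)/def2-SVP, in electronic energy in the gas phase, raises the barrier, counted from the reactant at its lowest located minimum, by 1.5 kcal/mol. Going from B3LYP-D3(BJ)/def2-SVP to PBE0-D3(BJ)/def2-SVP//B3LYP-D3(BJ)/def2-SVP, in electronic energy in the gas phase, moves the barrier, counted from the reactant at its lowest located minimum, by 0.7 kcal/mol, which counts as about the same. Going from B3LYP-D3(BJ)/def2-SVP to ωB97M-V/def2-TZVP//B3LYP-D3(BJ)/def2-SVP, in electronic energy in the gas phase, raises the barrier, counted from the reactant at its lowest located minimum, by 6.3 kcal/mol. Going from B3LYP-D3(BJ)/def2-SVP to ωB97X-D/def2-TZVP//B3LYP-D3(BJ)/def2-SVP, in electronic energy in the gas phase, raises the barrier, counted from the reactant at its lowest located minimum, by 6.5 kcal/mol.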